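`O=c1o[cH:6][cH:4][cH:7][cH:9]1.C/[CH:1]=[CH:2]\Cl>>C[C@H:1]1[C@@H:6]2OC(=O)[C@@H:9]([CH:7]=[CH:4]2)[C@H:2]1Cl`

`O=c1o[cH:6][cH:4][cH:7][cH:9]1.CC/[CH:2]=[CH:1]\C>>CC[C@@H:2]1[C@H:9]2C(=O)O[C@H:6]([CH:4]=[CH:7]2)[C@@H:1]1C`

Each of the two reactions drawn here, read from left to right, is a Diels-Alder reaction of a 2-pyrone with an alkene.

Both reactions share the same diene, the pyrone, a six-membered ring of one oxygen, one carbonyl carbon and the four carbons C6, C4, C7 and C9; C6 is bonded to the ring oxygen and C9 to the carbonyl carbon. The double bonds are drawn at C4-C6 and C9-C7, and C6 and C9 are the diene termini. The other partner in each reaction is an alkene, with a methyl group on C1 and, on the same side of the double bond C2-C1, the varied group on C2. In the chloro member and the ethyl member alike, two bonds form, C9-C2 and C6-C1, and none breaks. C9-C7, C4-C6 and C2-C1 each drop to a single bond, and C7-C4 rises to a double bond. The one change lies on C2: the chloro member carries a chlorine atom there, the ethyl member an ethyl group. C2 is itself a reacting atom, the alkene carbon that gains the bond to C9. Each product is a bridged bicyclic lactone: C6 and C9 are bridgeheads, linked through C1 and C2, through C4 and C7, and through the ring oxygen and carbonyl carbon.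

A gap is called only where it is larger than 1.0 kcal/mol; a barrier means, for both members, the height above the separated molecules; the kind of energy and the level stay the same throughout: electronic energy, at B3LYP-D3(BJ)/def2-SVP; both media are asked on one set of geometries, optimised in the gas phase. The chloro member comes to a barrier of 18.4 kcal/mol in the gas phase, the ethyl member to one of 16.3 kcal/mol, a gap of 2.1 kcal/mol with the ethyl member as the lower. In a conductor-like polarizable continuum model of toluene one finds a barrier of 18.7 kcal/mol for the chloro member and of 16.2 kcal/mol for the ethyl member: the ethyl member has the lower one, by 2.5 kcal/mol. The change from the gas phase to the conductor-like model of toluene moves the chloro member's barrier by +0.3 kcal/mol and the ethyl member's by -0.1 kcal/mol; taken as the ethyl member's barrier less the chloro member's, the gap is -2.1 kcal/mol in the gas phase and -2.5 kcal/mol in the conductor-like model of toluene, a move of 0.4 kcal/mol. Across 178 counted pairs of 125 reactions in this class, a gap moves by 0.3 kcal/mol in the median where a barrier moves by 0.3 kcal/mol (sizes alone), and by 0.6 kcal/mol or less in eight pairs of ten; 128 of the pairs have a gap that is called in the gas phase: in the conductor-like model of toluene the order is kept in 120 of these, turned round in none and too close to call in 8; this pair is one of those counted. Where a further pair of the class comes in, the gap in the gas phase carries over to the conductor-like model of toluene as it is, within 0.6 kcal/mol in eight cases of ten; a barrier by itself moves by 0.3 kcal/mol in the median, no further than a gap (0.3 kcal/mol); none of these numbers says how accurate the continuum model is. This pair's own move of the gap, 0.4 kcal/mol, lies within the 0.6 kcal/mol of eight in ten; and the order stands: the lower barrier is the ethyl member's in the gas phase and in the conductor-like model of toluene.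

How often such an estimate holds was counted on some computed cases of the class; for further cases it may hold less often.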